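`[H]/N=[C:8](/C(=C)C)[CH2:9][C:1](=O)[NH2:2]`

On the drawing, C8 is an imine carbon: it carries a doubly bonded nitrogen with one hydrogen and an isopropenyl group, and its third neighbour is the methylene carbon C9. Next to C9 stands C1, the carbonyl carbon of a primary amide, whose nitrogen N2 bears two hydrogens. The reaction as drawn is `[H]/N=[C:8](/C(=C)C)[CH2:9][C:1](=O)[NH2:2]>>O=[C:1]=[CH2:9].[H]/N=[C:8](/C(=C)C)[NH2:2]`, with one molecule on the left, `[H]/N=[C:8](\[CH2:9][C:1]([NH2:2])=O)C(=C)C`, and two on the right, the ketene `[CH2:9]=[C:1]=O` and the amidine `[H]/N=[C:8](\[NH2:2])C(=C)C`. Sorted by what happens to the bonds, this step stands with steps that start from one molecule, from two public data sets, recomputed alike, in which likewise a carbon-nitrogen bond forms, a carbon-carbon bond breaks, a carbon-nitrogen bond breaks and a carbon-carbon single bond becomes a double bond. The sorting looks at the changing bonds and at which of them share an atom, at nothing beyond in the molecule; the members hold up to 10 non-hydrogen atoms. Two bonds break in this step: C9-C8, which joins the methylene carbon to the imine carbon, and C1-N2, the amide bond. One bond forms, C8-N2, which places the amide nitrogen on the imine carbon. C9-C1 rises to a double bond. At the saddle point the reacting atoms C8, C9, C1 and N2 form a ring of four atoms. The molecule comes apart into two fragments. In the ketene, C1 now has two neighbours, C9 and its oxygen, each joined by a double bond. In the amidine, C8 now bears two nitrogens and the isopropenyl group, with N2 as the one singly bonded nitrogen. The geometries come from B3LYP-D3(BJ)/def2-SVP; the barriers, electronic energies in the gas phase, count from the minimum at the reactant end of the path. Between B3LYP/def2-SVP and B3LYP-D3(BJ)/def2-SVP this step's barrier moves by -1.6 kcal/mol: from 80.1 kcal/mol to 78.5 kcal/mol. Of its class 419 steps are computed alike: for them that move has a median of -0.5 kcal/mol, and eight of ten lie between -1.5 kcal/mol and +0.1 kcal/mol: this step lies under the lower end of that span. A small median move, -0.5 kcal/mol: what counts on a next step of this class computed alike is the allowance, 1.0 kcal/mol around the barrier at B3LYP/def2-SVP with the median added: it held in eight of ten or more of these steps. Taken as it is, this step's barrier at B3LYP/def2-SVP misses the one at B3LYP-D3(BJ)/def2-SVP by 1.6 kcal/mol; the class's median added gives a sum of 79.6 kcal/mol, 1.1 kcal/mol away: outside the allowance. The 419 steps counted include this step.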